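Start with the left-hand molecule in `COc1cccc([C:2](=[O:6])[CH:7]=[C:10]=[O:1])c1.CO[C:5]#[CH:8]>>COc1cccc(-[c:2]2[o:6][c:5](OC)[cH:8][c:10](=[O:1])[cH:7]2)c1`. C2 carries an aryl ring with a methoxy group in the meta position, and C2 is also doubly bonded to the carbonyl oxygen O6. Next to C2 stands C7, which bears one hydrogen and is doubly bonded to C10; C10 in turn is doubly bonded to O1. In the right-hand molecule a triple bond joins C5 and C8: C5 carries a methoxy group through its oxygen, and C8 carries one hydrogen.

Which atoms have to meet? In the product O6 is bonded to C5 and C10 is bonded to C8, so O6-C5 forms and C10-C8 forms. These are the two new bonds. The drawn product has a six-membered ring of one oxygen and five carbons. O1 stays on C10 outside that ring, the methoxy group stays on C5, and the aryl ring stays on C2.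

As drawn, from left to right, this step is a [4+2] cycloaddition of an alpha-oxoketene with an alkyne to a 4H-pyran-4-one.

On what structures do the energies rest? The calculation located the saddle point and the minima on both sides at B3LYP-D3(BJ)/def2-SVP, and every other level here is a single point on those structures. Energies are given in electronic energy at B3LYP-D3(BJ)/def2-SVP in the gas phase, unless something else is named, and a barrier is counted from the separated molecules.

What does a change of level do to the barrier on these fixed structures? For the opening single point, going from B3LYP-D3(BJ)/def2-SVP to M06-2X/6-31G(d)//B3LYP-D3(BJ)/def2-SVP, in electronic energy in the gas phase, raises the barrier, counted from the separated molecules, by 3.4 kcal/mol. With the same functional name and a different basis set, going from B3LYP-D3(BJ)/def2-SVP to M06-2X/def2-TZVP//B3LYP-D3(BJ)/def2-SVP, in electronic energy in the gas phase, raises the barrier, counted from the separated molecules, by 7.3 kcal/mol. Changing to another functional on that basis set, going from B3LYP-D3(BJ)/def2-SVP to PBE0-D3(BJ)/def2-TZVP//B3LYP-D3(BJ)/def2-SVP, in electronic energy in the gas phase, raises the barrier, counted from the separated molecules, by 2.4 kcal/mol. For the remaining single point, again on that basis set, going from B3LYP-D3(BJ)/def2-SVP to ωB97X-D/def2-TZVP//B3LYP-D3(BJ)/def2-SVP, in electronic energy in the gas phase, raises the barrier, counted from the separated molecules, by 7.6 kcal/mol.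

What height does each level then give? Keeping the structures of the saddle point and of the minima on both sides as B3LYP-D3(BJ)/def2-SVP gave them, the barrier in electronic energy above the separated molecules in the gas phase is 3.4 kcal/mol at B3LYP-D3(BJ)/def2-SVP, 6.8 kcal/mol at M06-2X/6-31G(d), 10.7 kcal/mol at M06-2X/def2-TZVP, 5.8 kcal/mol at PBE0-D3(BJ)/def2-TZVP and 11.0 kcal/mol at ωB97X-D/def2-TZVP.

And how far apart do the two sides lie in energy at these levels? The reaction energies come in the same order of levels. The level of the geometry assigns the step a -73.8 kcal/mol reaction energy in electronic energy between the separate, relaxed molecules of the two sides at B3LYP-D3(BJ)/def2-SVP in the gas phase. Beside it the calculation has a -75.4 kcal/mol reaction energy in electronic energy between the separate, relaxed molecules of the two sides at M06-2X/6-31G(d)//B3LYP-D3(BJ)/def2-SVP in the gas phase. Then comes a -68.0 kcal/mol reaction energy in electronic energy between the separate, relaxed molecules of the two sides at M06-2X/def2-TZVP//B3LYP-D3(BJ)/def2-SVP in the gas phase. After that stands a -75.7 kcal/mol reaction energy in electronic energy between the separate, relaxed molecules of the two sides at PBE0-D3(BJ)/def2-TZVP//B3LYP-D3(BJ)/def2-SVP in the gas phase. The closing value is a -68.5 kcal/mol reaction energy in electronic energy between the separate, relaxed molecules of the two sides at ωB97X-D/def2-TZVP//B3LYP-D3(BJ)/def2-SVP in the gas phase.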